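Read the starting material `CCO[C:8]([N:4](C)[CH2:5][CH:6]=[CH2:2])=[CH2:9]` from its nitrogen outward. N4 carries a methyl group, an allyl group through C5, and the carbon C8. C8 in turn holds an ethoxy group and a terminal methylene, C9, joined to it by a double bond. The allyl arm runs from C5 to C6 and ends in the terminal methylene C2. The two methylene ends, C9 and C2, are the two termini of a chain of six atoms: C9, C8, N4, C5, C6, C2.

In the product `CCO/[C:8](=[N:4]\C)[CH2:9][CH2:2][CH:6]=[CH2:5]` that chain has been rewired. C9-C2 forms. N4-C5 breaks. C8-N4 rises to a double bond and C5-C6 rises to a double bond, while C9-C8 drops to a single bond and C6-C2 drops to a single bond. The ethoxy group stays on C8 and the methyl group stays on N4, and the new terminal alkene lies between C6 and C5. One new carbon-carbon bond is bought with one carbon-nitrogen bond, all within a single molecule.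

At the saddle point the reacting atoms form a ring of six atoms, in a chair shape. Its geometry, like those of the minima on both sides, was optimised at B3LYP-D3(BJ)/def2-SVP; the two other levels are single points on those structures.

What does a chemist who meets this barrier in a paper need to ask? How high is it at the geometry's own level, and what do the two other levels make of the same structures? One convention comes before any energy: barriers are counted from the reactant at its lowest located minimum; unless something else is named they are given in electronic energy, in the gas phase, at B3LYP-D3(BJ)/def2-SVP.

For the height of this chair saddle point, keeping the structures of the saddle point and of the minima on both sides as B3LYP-D3(BJ)/def2-SVP gave them, the barrier in electronic energy above the reactant at its lowest located minimum in the gas phase is 33.4 kcal/mol at B3LYP-D3(BJ)/def2-SVP, 33.4 kcal/mol at PBE0-D3(BJ)/def2-TZVP and 39.5 kcal/mol at ωB97X-D/def2-SVP.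

Next come the energies of reaction. At the geometry's own level the calculation gives a reaction energy of -9.7 kcal/mol in electronic energy between the separate, relaxed molecules of the two sides at B3LYP-D3(BJ)/def2-SVP in the gas phase. The next level yields a reaction energy of -11.2 kcal/mol in electronic energy between the separate, relaxed molecules of the two sides at PBE0-D3(BJ)/def2-TZVP//B3LYP-D3(BJ)/def2-SVP in the gas phase. The remaining one returns a reaction energy of -10.3 kcal/mol in electronic energy between the separate, relaxed molecules of the two sides at ωB97X-D/def2-SVP//B3LYP-D3(BJ)/def2-SVP in the gas phase.

Now the shifts of the barrier, in the same order of levels. Set against B3LYP-D3(BJ)/def2-SVP, PBE0-D3(BJ)/def2-TZVP//B3LYP-D3(BJ)/def2-SVP moves the barrier, counted from the reactant at its lowest located minimum, by 0.0 kcal/mol, which counts as about the same, both in electronic energy in the gas phase. Set against B3LYP-D3(BJ)/def2-SVP, ωB97X-D/def2-SVP//B3LYP-D3(BJ)/def2-SVP raises the barrier, counted from the reactant at its lowest located minimum, by 6.0 kcal/mol, both in electronic energy in the gas phase.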